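Both reactants are drawn on one bridged framework, `O=C([C@@H:2]1[CH2:3][C@H:5]2[CH:7]=[CH:10][C@@H:9]1[CH:11]=[CH:1]2)C(F)(F)F` for the trifluoroacetyl member and `Fc1cccc([C@@H:2]2[CH2:3][C@H:5]3[CH:7]=[CH:10][C@@H:9]2[CH:11]=[CH:1]3)c1` for the 3-fluorophenyl member. Six ring carbons, C1, C5, C7, C9, C10 and C11, carry the two ring double bonds and the two bridgeheads, and they leave as benzene. Two bonds break, C5-C3 and C9-C2, and the remaining two carbons leave as a substituted ethylene in which C2-C3 rises to a double bond. The one group that differs stands on C2, an atom that gives up a bond in this step, and its neighbour C3 is a plain methylene. The trifluoroacetyl group joins C2 through its carbonyl carbon. The 3-fluorophenyl group joins C2 through a ring carbon, with the fluorine in the meta position.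

From the structures alone, the group on C2 should matter through what it can delocalise at that carbon. The forecaster reasoned that the 3-fluorophenyl ring would do this through benzylic conjugation. The forecaster judged the trifluoroacetyl group a much stronger acceptor that would conjugate with the emerging C2-C3 double bond and pull electron density out of the loosening C9-C2 bond. It expected the ketone to stabilise the partially broken bond more effectively than the aryl ring would, and it expected the lower barrier for the trifluoroacetyl member. It also guessed how large the gap between the two barriers would be.

Unless something else is named, an energy here is an electronic energy at ωB97M-V/def2-TZVP on geometries from B3LYP-D3(BJ)/def2-SVP in the gas phase, and a barrier is counted from the reactant at its lowest located minimum. The blind forecast that the trifluoroacetyl member would have the lower barrier holds: the barrier in electronic energy above the reactant at its lowest located minimum at ωB97M-V/def2-TZVP//B3LYP-D3(BJ)/def2-SVP in the gas phase for the 3-fluorophenyl member, 31.8 kcal/mol, is higher than that for the trifluoroacetyl member, 26.8 kcal/mol. As for the size, the blind forecast of 2.0 kcal/mol for the gap by which the trifluoroacetyl member would lie below the other, both barriers taken in electronic energy above the reactant at its lowest located minimum at ωB97M-V/def2-TZVP//B3LYP-D3(BJ)/def2-SVP in the gas phase, came out 3.0 kcal/mol too small. Seen from the 3-fluorophenyl member, the barrier in electronic energy above the reactant at its lowest located minimum at ωB97M-V/def2-TZVP//B3LYP-D3(BJ)/def2-SVP in the gas phase of the 3-fluorophenyl member lies 5.0 kcal/mol above that of the trifluoroacetyl member.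

Next come the two transition states, one bond at a time. The substituent stands on C2. The bond to ask about next is C9-C2, which C2 itself gives up. By bond order is meant the Wiberg bond order in the IAO basis, at B3LYP-D3(BJ)/def2-SVP. For this bond, the share of its change in bond order that C9-C2 has made at the transition state of the trifluoroacetyl member, 66%, is larger than that at the transition state of the 3-fluorophenyl member, 59%. In distance, C9-C2 at the transition state of the 3-fluorophenyl member, 2.27 Å, is shorter than that bond at the transition state of the trifluoroacetyl member, 2.38 Å.

The other breaking bond is C5-C3, which starts at C3, the neighbour of the substituted carbon. Here the share of its change in bond order that C5-C3 has made at the transition state of the 3-fluorophenyl member, 40%, is larger than that at the transition state of the trifluoroacetyl member, 32%, and C5-C3 at the transition state of the 3-fluorophenyl member, 1.94 Å, is longer than that bond at the transition state of the trifluoroacetyl member, 1.81 Å.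

Now each member by itself, with its two bonds held against each other. C9-C2 is further along than C5-C3 at the transition state of the trifluoroacetyl member, and at the transition state of the 3-fluorophenyl member, C5-C3 is less advanced than C9-C2. Along the path as a whole, the transition state is central in both members.

Both steps yield benzene and a substituted ethylene. For these end points, the reaction energy in electronic energy between the separate, relaxed molecules of the two sides at ωB97M-V/def2-TZVP//B3LYP-D3(BJ)/def2-SVP in the gas phase for the trifluoroacetyl member, -0.7 kcal/mol, is higher than that for the 3-fluorophenyl member, -2.8 kcal/mol. A closing comparison concerns the method of the geometries, where the barrier in electronic energy above the reactant at its lowest located minimum at B3LYP-D3(BJ)/def2-SVP in the gas phase for the 3-fluorophenyl member, 23.6 kcal/mol, is higher than that for the trifluoroacetyl member, 18.2 kcal/mol.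

Does the barrier go along with the C9-C2 distance at the transition state in this pair?

In this pair the lower barrier in electronic energy above the reactant at its lowest located minimum at ωB97M-V/def2-TZVP//B3LYP-D3(BJ)/def2-SVP in the gas phase goes with the longer C9-C2 distance at the transition state.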